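Two bonds have to be made in `[CH2:9]=[O+:5][O-:2].COC[C:6](C)=[CH2:4]>>COC[C@@:6]1(C)[CH2:9][O:5][O:2][CH2:4]1`: C9-C6 and O2-C4. Neither partner has to lose an atom. C9-O5 drops to a single bond, and C6-C4 drops to a single bond. The step drawn here, read from left to right, is a 1,3-dipolar cycloaddition of a carbonyl oxide to an alkene.

Check the atoms before trusting any claim about them. In `[CH2:9]=[O+:5][O-:2]`, C9 is the methylene carbon, O5 is the middle atom with the formal positive charge, and O2 is the terminal oxygen with the formal negative charge. In `COC[C:6](C)=[CH2:4]`, C4 is the methylene end of the alkene, and C6 is the inner alkene carbon, which bears a methyl group and a methoxymethyl group. C4 and C9 each carry two hydrogens, and neither loses one. The drawn product, `COC[C@@:6]1(C)[CH2:9][O:5][O:2][CH2:4]1`, pairs C6 with C9 and C4 with O2. That product holds a five-membered ring. Its ring atoms run C6, C9, O5, O2, C4 and back to C6, with O5 and O2 still joined. C6 ends up bonded to four carbon atoms. The transition state on this path has the endo shape, with the methyl group on C6 as the reference group.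

Three matters stay open: where the transition state lies, how high it stands, and what the two new bonds look like beyond it.

The terms need pinning down. Here what follows is electronic energy at B3LYP-D3(BJ)/def2-SVP in the gas phase wherever nothing else is named, with each barrier counted from the complex of the two partners. For the bonds, the bond orders are of Wiberg's kind, in the IAO basis and the charges are IAO charges.

C9 and O2 are the two ends of the three-atom unit. Where do they stand relative to C6 and C4 on the reactant side of the transition state? At 24% of the stretch of the path in which the bonds change the electronic energy at B3LYP-D3(BJ)/def2-SVP in the gas phase is 2.1 kcal/mol above the complex of the two partners, with C9-C6 at 2.45 Å (bond order 0.19), O2-C4 at 2.40 Å (0.19). Where, then, is the transition state itself? The transition state comes at 28% of the stretch of the path in which the bonds change. How far have the bond changes come at that point? Judged by how far the bond changes have come at the transition state, 19% on average (under 40% early, over 60% late), the transition state is early; the per cent of the stretch says where it lies on the way, which is another measure. The path has a single stage.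

How high is the transition state? The calculation gives a 2.2 kcal/mol barrier in electronic energy above the complex of the two partners at B3LYP-D3(BJ)/def2-SVP in the gas phase. Beside it stands a 4.2 kcal/mol barrier in electronic energy above the complex of the two partners at ωB97M-V/def2-TZVP//B3LYP-D3(BJ)/def2-SVP in the gas phase.

What lengths and bond orders do C9-C6 and O2-C4 carry on the product side of the transition state? At 98% of the stretch of the path in which the bonds change the electronic energy at B3LYP-D3(BJ)/def2-SVP in the gas phase is 47.2 kcal/mol below the complex of the two partners, with C9-C6 at 1.61 Å (bond order 0.93), O2-C4 at 1.59 Å (0.89). At 98% of that stretch the path is not yet at its end: the energy there lies 11.5 kcal/mol above the minimum at the product end of the path. The whole step comes out with a reaction energy of -58.7 kcal/mol in electronic energy between the minima at the two ends of the path at B3LYP-D3(BJ)/def2-SVP in the gas phase.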